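Notes to self on the methane addition. What the forecaster could see: the two reactants `[H]/[N:3]=[C:2](\C)[C:7]#[C:6]N` and `[CH4:5]`, the product `C[C:2](=[C:7]=[C:6](N)[CH3:5])[NH2:3]`, the list of bonds that change, the level and the medium. What it could not see: any number from the calculation.

Reading the drawings myself. C5-C6 forms and N3-H5 forms, while C5-H5 breaks. The reacting atoms H5, C5, C6, C7, C2 and N3 make a ring of six atoms at the transition state. The product side is one molecule.

Now the forecast. The forecaster reasoned that the methane bond to hydrogen is strong and nonpolar, and it reasoned that nothing next to C5 would stabilise a developing charge there. The forecaster thought the amino group on C6 would make N3 basic enough to take a proton-like hydrogen, and it thought the same group would make C6 the natural site for attack by carbon. These polarisations were expected to help, but the forecaster held that they could not offset the cost of the methane bond. That reasoning gave its guess for the barrier.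

On the look of the transition state, the forecaster argued that the strong methane bond is the part that resists, so the saddle point should sit toward the product side. H5 was expected to be largely handed over to N3, with the new bond to nitrogen expected to be only moderately stretched against its final length. The new carbon-carbon bond was expected to be still forming at that picture. The forecaster judged the reaction roughly thermoneutral, and it thought that this too would point to a late transition state.

Then the calculation, geometry before energies. The saddle point shows lengths of 2.46 Å for C5-C6 and 1.15 Å for N3-H5 and 1.64 Å for C5-H5 at the transition state. A definition I need for what comes next: by bond order is meant the Wiberg bond order in the IAO basis, by charge the IAO charge, at B3LYP-D3(BJ)/def2-SVP on the data set's geometries. The calculation gives C5-C6 with a bond order of 0.27 at the transition state, N3-H5 with a bond order of 0.62 and C5-H5 with a bond order of 0.29. On how far each has come: C5-C6 has made 27% of its change in bond order, and N3-H5 has made 68% of its change in bond order. For the breaking bond, C5-H5 has made 71% of its change in bond order. Comparing the two bonds to hydrogen: at the transition state, C5-H5 and N3-H5 are about equally far along. Against the carbon-carbon bond: N3-H5 is further along than C5-C6 at the transition state. As an average, the three forming and breaking bonds have made 55% of their change in bond order on average at the transition state, and the calculation gives a synchronicity of 0.75 at the transition state. The skeleton between N3 and C6 shows C2-N3 with a bond order of 1.50 at the transition state, C2-C7 with a bond order of 1.27 and C6-C7 with a bond order of 2.22. For the charges the calculation gives C5 with a charge of -0.69 e and H5 with a charge of 0.24 e.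

Energies next. The convention: energies are given in electronic energy at B3LYP-D3/TZVP in the gas phase, unless something else is named, and a barrier is counted from the separate reactants, each as the data set optimised it on its own. The energies are the RGD1 data set's own, at B3LYP-D3/TZVP; the set assigned the saddle point to this reaction with a trained classifier and reports no path followed from it at a DFT level; bond orders and charges are ours, at B3LYP-D3(BJ)/def2-SVP on the data set's geometries. The calculation gives a 56.4 kcal/mol barrier in electronic energy at B3LYP-D3/TZVP in the gas phase (above the separate reactants, each as the data set optimised it on its own). Between the two sides it gives a reaction energy of -19.1 kcal/mol in electronic energy at B3LYP-D3/TZVP in the gas phase (between the molecules of the two sides, each as the data set optimised it on its own). At this level, the calculation puts the reaction further downhill than the forecaster's guess of roughly thermoneutral. For the way back it gives a reverse barrier of 75.4 kcal/mol in electronic energy at B3LYP-D3/TZVP in the gas phase (above the product as the data set optimised it on its own).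

Verdicts, item by item. On the barrier: the blind forecast of 48.0 kcal/mol for the barrier in electronic energy at B3LYP-D3/TZVP in the gas phase (above the separate reactants, each as the data set optimised it on its own) came out 8.4 kcal/mol too low. On the carbon-carbon distance: the blind forecast of 2.15 Å for C5-C6 at the transition state came out 0.31 Å too short. On the distance from nitrogen to hydrogen: the forecast of 1.35 Å for N3-H5 came out 0.20 Å too long. On the position of the saddle point: the blind forecast that the transition state would be late does not hold: this is a central transition state.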